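The bonds to look at are those of `O=[C:8]1[CH:1]=[C:7](Cl)[C@H:5]1c1ccncc1>>O=[C:8]=[CH:1]/[C:7](Cl)=[CH:5]/c1ccncc1`. C8-C5 breaks, and no bond forms between atoms that were apart. C8-C1 rises to a double bond, C7-C5 rises to a double bond, and C1-C7 drops to a single bond. The chlorine stays on C7 and the pyridine ring stays on C5. The four-membered ring of the drawn reactant is open in the product.

The step drawn here, read from left to right, is an electrocyclic ring opening of a cyclobutenone to a vinylketene.

Three questions stay open. How high is the saddle point between these two structures, and in which kind of energy? From where is that height counted? And where does the step end?

Begin with the height. What follows is electronic energy at ωB97M-V/def2-TZVP on geometries from B3LYP-D3(BJ)/def2-SVP in the gas phase wherever nothing else is named, with each barrier counted from the reactant at its lowest located minimum. On that footing the ring opening carries a barrier of 23.2 kcal/mol in electronic energy above the reactant at its lowest located minimum at ωB97M-V/def2-TZVP//B3LYP-D3(BJ)/def2-SVP in the gas phase.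

What happens to this number from one kind of energy to the next? With the zero-point term included, the step has a barrier of 21.7 kcal/mol in electronic energy with zero-point energy above the reactant at its lowest located minimum at ωB97M-V/def2-TZVP//B3LYP-D3(BJ)/def2-SVP in the gas phase. For the enthalpy, the calculation has a barrier of 21.7 kcal/mol in enthalpy above the reactant at its lowest located minimum at ωB97M-V/def2-TZVP//B3LYP-D3(BJ)/def2-SVP in the gas phase. Free energy comes next, and the harmonic treatment gives a barrier of 22.4 kcal/mol in free energy (harmonic, 1 atm) above the reactant at its lowest located minimum at ωB97M-V/def2-TZVP//B3LYP-D3(BJ)/def2-SVP in the gas phase. Going from electronic energy to free energy (harmonic, 1 atm) at B3LYP-D3(BJ)/def2-SVP in the gas phase moves the barrier, counted from the reactant at its lowest located minimum, by 0.8 kcal/mol, which counts as about the same. Treating the low modes after Grimme, the step has a barrier of 22.0 kcal/mol in free energy (low modes after Grimme, 1 atm) above the reactant at its lowest located minimum at ωB97M-V/def2-TZVP//B3LYP-D3(BJ)/def2-SVP in the gas phase. Going from electronic energy to free energy (low modes after Grimme, 1 atm) at B3LYP-D3(BJ)/def2-SVP in the gas phase lowers the barrier, counted from the reactant at its lowest located minimum, by 1.2 kcal/mol.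

What does the standard state do to these free energies? The standard state of a free energy names the reference concentration of a dissolved species at which that free energy is quoted. On this footing the harmonic treatment gives a barrier of 22.4 kcal/mol in free energy (harmonic, 1 M) above the reactant at its lowest located minimum at ωB97M-V/def2-TZVP//B3LYP-D3(BJ)/def2-SVP in the gas phase. The Grimme treatment gives a barrier of 22.0 kcal/mol in free energy (low modes after Grimme, 1 M) above the reactant at its lowest located minimum at ωB97M-V/def2-TZVP//B3LYP-D3(BJ)/def2-SVP in the gas phase.

From where is the barrier counted? One molecule enters the step, with no partner, so there are no separated molecules and no complex to choose between. The path has a minimum at its reactant end, and this is a starting point of its own. From there the saddle point stands at a barrier of 23.2 kcal/mol in electronic energy above the minimum at the reactant end of the path at ωB97M-V/def2-TZVP//B3LYP-D3(BJ)/def2-SVP in the gas phase.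

Where does the step lead? The calculation finds a reaction energy in electronic energy between the minima at the two ends of the path at B3LYP-D3(BJ)/def2-SVP in the gas phase that comes to -4.2 kcal/mol. The step also has a reaction energy in electronic energy between the minima at the two ends of the path at ωB97M-V/def2-TZVP//B3LYP-D3(BJ)/def2-SVP in the gas phase that comes to 0.0 kcal/mol.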